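What happens to the atoms of this lactone when it gives off carbon dioxide?

Take the groups at the reacting atoms, as drawn in `COC(=O)C[C@@:6]1(C)[CH2:2][C:4](=O)[O:8]1>>COC(=O)C[C:6](C)=[CH2:2].O=[C:4]=[O:8]`. The step drawn here, read from left to right, is a loss of carbon dioxide from a beta-lactone ([2+2] cycloreversion to an alkene). The reactant `COC(=O)C[C@@:6]1(C)[CH2:2][C:4](=O)[O:8]1` holds a four-membered lactone ring. C6 carries a methyl group and a methylene arm that ends in the methyl ester, and it is bonded to the ring oxygen O8 and to the ring methylene C2. C2 bears two hydrogens and stands between C6 and the carbonyl carbon C4. C4 carries a carbonyl oxygen outside the ring and is single-bonded to O8.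

Two bonds break. C2-C4 breaks, and C6-O8 breaks. C2-C6 rises to a double bond, which gives the alkene `[CH2:2]=[C:6](C)CC(=O)OC`, with C2 as its methylene end. O8-C4 rises to a double bond, and C4 leaves with its two oxygens as `O=C=O`.

The zero of every barrier is the reactant at its lowest located minimum; every barrier here is an electronic energy at B3LYP-D3(BJ)/def2-SVP; every structure stays as optimised in the gas phase; a solvent model changes the energy alone. The barrier of this step is 33.4 kcal/mol in the gas phase, 31.6 kcal/mol in a conductor-like polarizable continuum model of toluene; that makes a shift of -1.8 kcal/mol. In the class as counted, 172 steps, eight of ten shifts lie from -3.5 kcal/mol to -0.3 kcal/mol, around a median of -2.1 kcal/mol; this step, itself counted, lies within that span. If a further step of this class is in question, take 2.1 kcal/mol off the value in the gas phase, and the result estimates that step's barrier in the conductor-like model of toluene; the margin on that is 1.8 kcal/mol, the span's greatest distance from the median; such a margin leaves the continuum model's own error aside; more than half of the median shift is margin here (1.8 kcal/mol of 2.1 kcal/mol): the direction carries to a further step, the size much less so. For the step at hand, 33.4 kcal/mol less 2.1 kcal/mol gives 31.3 kcal/mol, while the conductor-like model of toluene gives 31.6 kcal/mol, so that 0.3 kcal/mol lies between the two, inside the margin; without the 2.1 kcal/mol of the rule the gap is 1.8 kcal/mol.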